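`Br[C:4]#[N+:2][O-:8].C1CC[C:3](=[S:5])CC1>>Br[C:4]1=[N:2][O:8][C:3]2(CCCCC2)[S:5]1`

`[CH:4]#[N+:2][O-:8].C1CC[C:3](=[S:5])CC1>>C1CC[C:3]2(CC1)[O:8][N:2]=[CH:4][S:5]2`

The two reactions drawn here belong to one class: read from left to right, each is a 1,3-dipolar cycloaddition of a nitrile oxide to a thiocarbonyl group.

The two structures differ at one position: the bromo member bears a bromine atom on C4 where the hydrogen member bears a hydrogen atom. Each member starts from two molecules. One is a nitrile oxide, the three-atom chain of C4, N2 and O8, with a triple bond between C4 and N2, a formal positive charge on N2 and a formal negative charge on O8. The other, common to both members, is cyclohexanethione: a six-membered carbocycle in which the ring atom C3 carries S5 through a double bond. Two bonds form, the same two in both members: C4-S5 joins the carbon end of the nitrile oxide to the sulfur, and O8-C3 joins its oxygen end to the thiocarbonyl carbon. No bond breaks. S5-C3 drops to a single bond, and C4-N2, drawn triple in the nitrile oxide, is drawn double in the product. The varied group sits directly on a reacting atom: C4 gains the new bond to S5 and keeps its bromine or hydrogen. Each product is a neutral spirocycle, in which a new five-membered ring of C4, N2, O8, C3 and S5 shares C3 with the six-membered carbocycle.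

The zero of both barriers is the separated molecules; gaps of 1.0 kcal/mol or less are left uncalled; electronic energy and the gas phase hold for every barrier here; the geometries come from B3LYP-D3(BJ)/def2-SVP for both levels.

The bromo member comes to a barrier of 5.5 kcal/mol at M06-2X/def2-TZVP, the hydrogen member to one of 7.9 kcal/mol; the gap is 2.4 kcal/mol, and the lower barrier is the bromo member's.

At ωB97M-V/def2-TZVP the barrier is 2.9 kcal/mol for the bromo member and 6.0 kcal/mol for the hydrogen member; between the two lies a gap of 3.1 kcal/mol, the bromo member being the lower.

Going from M06-2X/def2-TZVP to ωB97M-V/def2-TZVP, the barrier of the bromo member moves by -2.6 kcal/mol, that of the hydrogen member by -1.9 kcal/mol; the hydrogen member's barrier less the bromo member's makes a gap of +2.4 kcal/mol before the change and of +3.1 kcal/mol after, a move of 0.7 kcal/mol.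

Over 50 counted pairs, made of 46 reactions of this class, 2.2 kcal/mol is the median size of a barrier's move and 0.3 kcal/mol that of a gap's; eight of ten gaps move by 0.7 kcal/mol or less; of the 31 pairs whose gap is called at M06-2X/def2-TZVP, the order is kept at ωB97M-V/def2-TZVP by 31, turned round by none and too close to call for none; the count holds this pair too.

When a further pair of the class is taken up, the gap at ωB97M-V/def2-TZVP is estimated as the gap at M06-2X/def2-TZVP, plus or minus 0.7 kcal/mol in eight cases of ten; against a gap's 0.3 kcal/mol, a barrier's own median move is 2.2 kcal/mol: twice as much or more; how true either level is lies outside these numbers.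

The gap of this pair moves by 0.7 kcal/mol, which lies within the 0.7 kcal/mol of eight in ten; the pair's order holds: the bromo member has the lower barrier at M06-2X/def2-TZVP and at ωB97M-V/def2-TZVP.

How often such an estimate holds was counted on some computed cases of the class; for further cases it may hold less often.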